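In `OC[C:3]([CH2:1][O:9][CH:2]=[CH2:8])=[CH2:4]` the oxygen O9 joins two unsaturated units. On one side stands the vinyl group made of C2 and C8, which carries nothing but hydrogen. On the other side stands the allyl unit made of C1, C3 and C4, whose middle carbon C3 bears a hydroxymethyl group. The two outer ends, C8 and C4, are both methylene carbons. To reach `OC[C:3](=[CH2:1])[CH2:4][CH2:8][CH:2]=[O:9]`, C8-C4 forms and O9-C1 breaks. In the drawn structures C2-O9 rises to a double bond and C1-C3 rises to a double bond. C8-C2 drops to a single bond, and C3-C4 drops to a single bond. The reacting atoms close a ring of six atoms at the transition state, and its shape is a chair.

From the structures alone, the forecaster reasoned that the hydroxymethyl group on C3 would give only slight electronic help to the shift. It reasoned that the bare vinyl side would add no further push. The barrier was therefore expected to lie close to that of the unsubstituted parent ether, lowered only slightly by the substituent on C3. For the reaction energy, the forecaster argued that a strong carbonyl bond would be bought with a carbon-oxygen single bond and a carbon-carbon double bond. It thought that this exchange should release energy, and, mistakenly, that the substituted alkene of the product would add a small further stabilisation; the alkene at C3 is in fact just as substituted in the reactant.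

A height can be quoted only once its convention is fixed: the level is ωB97M-V/def2-TZVP//B3LYP-D3(BJ)/def2-SVP in the gas phase and the energies are given in electronic energy, unless something else is named; a barrier is counted from the reactant at its lowest located minimum. Under that convention the chair saddle point has a barrier in electronic energy above the reactant at its lowest located minimum at ωB97M-V/def2-TZVP//B3LYP-D3(BJ)/def2-SVP in the gas phase that comes to 31.5 kcal/mol. The blind forecast of 29.0 kcal/mol for the barrier in electronic energy above the reactant at its lowest located minimum at ωB97M-V/def2-TZVP//B3LYP-D3(BJ)/def2-SVP in the gas phase lies 2.5 kcal/mol under the calculated value. Between the ether and the aldehyde the calculation finds a reaction energy of -19.1 kcal/mol in electronic energy between the separate, relaxed molecules of the two sides at ωB97M-V/def2-TZVP//B3LYP-D3(BJ)/def2-SVP in the gas phase. On this second quantity, the blind forecast of -17.0 kcal/mol for the reaction energy in electronic energy between the separate, relaxed molecules of the two sides at ωB97M-V/def2-TZVP//B3LYP-D3(BJ)/def2-SVP in the gas phase lies 2.1 kcal/mol over the calculated value.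

The same saddle point carries other numbers when the same geometries are evaluated with other functionals and basis sets: the barrier in electronic energy above the reactant at its lowest located minimum in the gas phase, always with the saddle point and the minima on both sides as optimised at B3LYP-D3(BJ)/def2-SVP, comes to 24.9 kcal/mol at B3LYP-D3(BJ)/def2-SVP, 27.9 kcal/mol at PBE0-D3(BJ)/def2-SVP, 27.9 kcal/mol at PBE0-D3(BJ)/def2-TZVP, 31.4 kcal/mol at ωB97X-D/6-311+G(d,p) and 31.5 kcal/mol at ωB97M-V/def2-TZVP. Each shift can be referred to the level of the geometry itself. For the first alternative, set against B3LYP-D3(BJ)/def2-SVP, PBE0-D3(BJ)/def2-SVP//B3LYP-D3(BJ)/def2-SVP raises the barrier, counted from the reactant at its lowest located minimum, by 3.0 kcal/mol, both in electronic energy in the gas phase. With the triple-zeta basis, set against B3LYP-D3(BJ)/def2-SVP, PBE0-D3(BJ)/def2-TZVP//B3LYP-D3(BJ)/def2-SVP raises the barrier, counted from the reactant at its lowest located minimum, by 3.1 kcal/mol, both in electronic energy in the gas phase. For the range-separated functional, set against B3LYP-D3(BJ)/def2-SVP, ωB97X-D/6-311+G(d,p)//B3LYP-D3(BJ)/def2-SVP raises the barrier, counted from the reactant at its lowest located minimum, by 6.5 kcal/mol, both in electronic energy in the gas phase.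

The medium is the remaining variable. For toluene as a conductor-like continuum, going from the gas phase to a conductor-like polarizable continuum model of toluene at B3LYP-D3(BJ)/def2-SVP, in electronic energy, moves the barrier, counted from the reactant at its lowest located minimum, by 0.1 kcal/mol, which counts as about the same. In the density-based description of toluene, going from the gas phase to the SMD (solvation model based on density) continuum model of toluene at B3LYP-D3(BJ)/def2-SVP, in electronic energy, moves the barrier, counted from the reactant at its lowest located minimum, by 0.6 kcal/mol, which counts as about the same. For acetonitrile, going from the gas phase to a conductor-like polarizable continuum model of acetonitrile at B3LYP-D3(BJ)/def2-SVP, in electronic energy, moves the barrier, counted from the reactant at its lowest located minimum, by 0.3 kcal/mol, which counts as about the same. Finally, going from the gas phase to the SMD (solvation model based on density) continuum model of acetonitrile at B3LYP-D3(BJ)/def2-SVP, in electronic energy, moves the barrier, counted from the reactant at its lowest located minimum, by 0.6 kcal/mol, which counts as about the same.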